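In `[N-:7]=[N+:3]=[O:8].COC(OC)[C:9]#[C:2]C>>COC(OC)[c:9]1[o:8][n:3][n:7][c:2]1C`, the two carbons of the alkyne carry different groups: C9 bears a carbon with two methoxy groups on it, and C2 bears a methyl group. As drawn, from left to right, this step is a 1,3-dipolar cycloaddition of nitrous oxide to an alkyne. The left side holds two molecules. Nitrous oxide, `[N-:7]=[N+:3]=[O:8]`, is drawn as a chain of three atoms: N7 at one end with a formal negative charge, N3 in the centre with a formal positive charge, and O8 at the other end. The alkyne, `C[C:2]#[C:9]C(OC)OC`, is a chain of four carbons with the triple bond C9-C2 in its middle, and the two methoxy groups make one end of that chain a dimethyl acetal. The right side holds one molecule, `COC(OC)[c:9]1[o:8][n:3][n:7][c:2]1C`, an oxadiazole whose five-membered ring runs O8, N3, N7, C2, C9 and closes back on O8. Two bonds are new on this side: O8-C9 forms at the acetal-bearing carbon, and N7-C2 forms at the methyl-bearing carbon. O8-N3 drops to a single bond. C9-C2, triple in the alkyne, is a ring bond of the product, double in a Kekulé drawing. The formal charges on N7 and N3 have no counterpart in the product as drawn, and no bond of the left side is missing from the right side. The geometries, the harmonic frequencies and the energies all come from one level, B3LYP-D3(BJ)/def2-SVP in the gas phase; throughout this class two molecules become one; both reaction energies are differences between the separate, relaxed molecules of the two sides, product side less reactant side. This step's reaction energy: -44.4 kcal/mol in electronic energy, -40.9 kcal/mol with zero-point energy; the correction is +3.5 kcal/mol. The correction is a change in zero-point energy, the energy that every vibration keeps even at absolute zero: one molecule made from two has more vibrations than the two had together. Whatever the class, over 22,029 computed steps in which two molecules become one, the largest with 28 non-hydrogen atoms, the corrections centre on a median of +4.5 kcal/mol, with four in five between +3.4 kcal/mol and +5.6 kcal/mol; so a step of no known class is estimated by its electronic reaction energy plus 4.5 kcal/mol, with 1.1 kcal/mol as the margin. That count is mostly of cycloadditions, though, and a whole class of any kind can lie outside its margin. In this one class 56 steps are counted: median correction +3.5 kcal/mol, four fifths of them between +3.2 kcal/mol and +3.9 kcal/mol; this step lies inside that range. The finer rule puts the reaction energy with zero-point energy of a further step of the class at its electronic reaction energy plus 3.5 kcal/mol, margin 0.4 kcal/mol, that range's farthest reach from its median; the two margins come from how far the corrections scatter; the error of the level itself is in neither. Here the rule by the count of molecules yields -39.9 kcal/mol and the calculation -40.9 kcal/mol: a gap of 1.0 kcal/mol, inside that rule's margin of 1.1 kcal/mol. With the class's median, -44.4 kcal/mol plus 3.5 kcal/mol, the estimate for this step, -40.9 kcal/mol, meets the computed value to the tenth; here the class's rule comes nearer.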